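`C[c:4]1o[c:8](C)[cH:9][cH:5]1.CCC[CH:7]=[O:1]`

The ring in which the bonds change has six atoms: C4, C5, C9 and C8 from one partner, C7 and O1 from the other. The reaction as drawn is `C[c:4]1o[c:8](C)[cH:9][cH:5]1.CCC[CH:7]=[O:1]>>CCC[C@H:7]1[C@:4]2(C)O[C@@:8](C)([CH:9]=[CH:5]2)[O:1]1`. The step drawn here, read from left to right, is a hetero-Diels-Alder reaction of a diene with a heterodienophile.

Two bonds form, C4-C7 and C8-O1. C5-C9 rises to a double bond. C4-C5, C9-C8 and C7-O1 each drop to a single bond. The transition state is endo, with propyl as the reference group. How high does this saddle point stand? From which starting point is that height counted, and what becomes of the number when the level of theory or the medium changes?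

A height needs a convention: unless something else is named, an energy here is an electronic energy at ωB97M-V/def2-TZVP on geometries from B3LYP-D3(BJ)/def2-SVP in the gas phase and a barrier is counted from the separated molecules. On that footing the calculation gives a barrier of 22.4 kcal/mol in electronic energy above the separated molecules at ωB97M-V/def2-TZVP//B3LYP-D3(BJ)/def2-SVP in the gas phase.

Is there another place to start the count? The two molecules also form a complex, and that minimum is a second starting point. From there the step has a barrier of 27.1 kcal/mol in electronic energy above the complex of the two partners at ωB97M-V/def2-TZVP//B3LYP-D3(BJ)/def2-SVP in the gas phase.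

How far apart do the two zeros lie at the level of the geometries? Counted from the complex of the two partners the barrier in electronic energy at B3LYP-D3(BJ)/def2-SVP in the gas phase is 5.9 kcal/mol higher than counted from the separated molecules. The depth of the complex is no sharp number here: in a double-zeta basis close partners borrow each other's basis functions, and that lowers both the complex and the transition state by a few kcal/mol against the separated molecules.

What do other levels of theory make of the same saddle point? On the geometries optimised at B3LYP-D3(BJ)/def2-SVP, the saddle point's and those of the minima on both sides, the barrier in electronic energy above the separated molecules in the gas phase comes to 21.6 kcal/mol at B3LYP-D3(BJ)/def2-SVP, 20.7 kcal/mol at B3LYP-D3(BJ)/6-31G(d), 24.8 kcal/mol at B3LYP-D3(BJ)/def2-TZVP, 22.7 kcal/mol at ωB97X-D/def2-SVP and 22.4 kcal/mol at ωB97M-V/def2-TZVP.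

Each of these can be set against the level of the geometries, taken here as the reference. For one change of basis, from B3LYP-D3(BJ)/def2-SVP to B3LYP-D3(BJ)/6-31G(d)//B3LYP-D3(BJ)/def2-SVP the barrier, counted from the separated molecules, moves by 0.9 kcal/mol: the two values count as about the same; both barriers are in electronic energy in the gas phase. Next comes the second basis set: from B3LYP-D3(BJ)/def2-SVP to B3LYP-D3(BJ)/def2-TZVP//B3LYP-D3(BJ)/def2-SVP the barrier, counted from the separated molecules, rises by 3.2 kcal/mol; both barriers are in electronic energy in the gas phase. A change of functional remains: from B3LYP-D3(BJ)/def2-SVP to ωB97X-D/def2-SVP//B3LYP-D3(BJ)/def2-SVP the barrier, counted from the separated molecules, rises by 1.1 kcal/mol; both barriers are in electronic energy in the gas phase.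

What happens once a continuum surrounds the molecules? The polar medium comes in this way: going from the gas phase to a conductor-like polarizable continuum model of acetonitrile at B3LYP-D3(BJ)/def2-SVP, in electronic energy, moves the barrier, counted from the separated molecules, by 0.4 kcal/mol: the two values count as about the same. The calculation treats a second medium with two models. With the conductor-like model, going from the gas phase to a conductor-like polarizable continuum model of toluene at B3LYP-D3(BJ)/def2-SVP, in electronic energy, moves the barrier, counted from the separated molecules, by 0.2 kcal/mol: the two values count as about the same. With the other model, going from the gas phase to the SMD (solvation model based on density) continuum model of toluene at B3LYP-D3(BJ)/def2-SVP, in electronic energy, raises the barrier, counted from the separated molecules, by 1.2 kcal/mol.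

Where does the step lead, once the new ring is closed? The step has a reaction energy of 10.7 kcal/mol in electronic energy between the minima at the two ends of the path at B3LYP-D3(BJ)/def2-SVP in the gas phase. The step also carries a reaction energy of 4.0 kcal/mol in electronic energy between the minima at the two ends of the path at ωB97M-V/def2-TZVP//B3LYP-D3(BJ)/def2-SVP in the gas phase.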